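The forecaster pictured six atoms as one cyclic array on seeing this step: `COc1cccc([C:6]([S:3][CH2:8][CH:2]=[CH2:1])=[CH2:5])c1>>COc1cccc([C:6](=[S:3])[CH2:5][CH2:1][CH:2]=[CH2:8])c1`. I read the drawing for myself before anything else. C6 carries three things: the aryl ring, the sulfur S3 and a double bond to the methylene end C5. S3 leads on to C8. C8 is joined to C2, and C2 has a double bond to C1. So the array runs C5, C6, S3, C8, C2, C1, and its two ends are C5 and C1. C5-C1 forms. S3-C8 breaks. C6-S3 rises to a double bond. C8-C2 rises to a double bond too. C5-C6 drops to a single bond, and so does C2-C1. The aryl ring stays on C6 throughout, with its methoxy group at the meta position. That settles the bookkeeping.

The step drawn here, read from left to right, is a Claisen-type [3,3]-sigmatropic rearrangement of an allyl vinyl or allyl aryl ether, sulfide or amine.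

Now I follow the forecaster's reasoning. The forecaster reasoned that sulfur matters most here. It reasoned that a carbon-sulfur bond is long and weak beside a carbon-oxygen bond. It expected S3-C8 to break easily. The forecaster expected both partial bonds to be long, longer than in the oxygen analogue. It expected S3-C8 to be the longer of the two because sulfur bonds are longer. The forecaster reasoned that the bond being broken is weaker than the one being formed. It expected the aryl group on C6 to stabilise both ends similarly. It thought the methoxy group too remote to matter. The forecaster concluded that the transition state should be central. The barrier should come out under that of the oxygen analogue. The forecaster reasoned that C6 must partly give up its conjugation at the transition state. That loss was expected to raise the barrier a little.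

I turn to the calculation now, one item at a time, and I begin with geometry.

The new bond comes up for inspection. The calculation has C5-C1 measuring 1.55 Å at the product end of the path and C5-C1 measuring 2.10 Å at the transition state. The forecast of 2.30 Å for C5-C1 is 0.20 Å longer than the calculated value.

The breaking bond is my next stop. In the optimised structures I note S3-C8 measuring 1.85 Å at the reactant end of the path and S3-C8 measuring 2.28 Å at the transition state. The forecast of 2.45 Å for S3-C8 is 0.17 Å longer than the calculated value.

Lengths alone leave me short of a full view of the ring, so I need bonding numbers. One convention comes in here: bond orders are Wiberg bond orders in the IAO basis and charges are IAO charges, at B3LYP-D3(BJ)/def2-SVP. The reacting atoms form a ring of six atoms at the transition state, and its shape is the chair.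

I take the two bonds in play. They carry C5-C1 with a bond order of 0.45 at the transition state and S3-C8 with a bond order of 0.50. The two bonds headed for double bonds stand at C6-S3 with a bond order of 1.32 and C8-C2 with a bond order of 1.42. The two bonds headed for single bonds stand at C5-C6 with a bond order of 1.43 and C2-C1 with a bond order of 1.45.

How far has each bond come? C5-C1 has made 46% of its change in bond order, and S3-C8 has made 48% of its change in bond order. The two forming and breaking bonds have made 47% of their change in bond order on average. S3-C8 and C5-C1 are about equally far along at the transition state. The blind forecast that the transition state would be central holds: the transition state is central. The path has a single stage.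

Charges next, atom by atom, each beside its own starting value. Sulfur carries a charge of 0.11 e on S3 at the reactant end of the path and a charge of -0.03 e on S3 at the transition state. The allyl carbon on sulfur carries a charge of -0.31 e on C8 at the reactant end of the path and a charge of -0.26 e on C8 at the transition state. One end of the array carries a charge of -0.30 e on C5 at the reactant end of the path and a charge of -0.24 e on C5 at the transition state. The other end carries a charge of -0.29 e on C1 at the reactant end of the path and a charge of -0.24 e on C1 at the transition state.

Now the energies, and I fix the terms once. Here energies are given in free energy (low modes after Grimme, 1 M) at ωB97M-V/def2-TZVP//B3LYP-D3(BJ)/def2-SVP in the gas phase and a barrier is counted from the minimum at the reactant end of the path, unless something else is named.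

I settle the balance between the two ends. The step comes with a -1.3 kcal/mol reaction energy between the minima at the two ends of the path, in free energy (low modes after Grimme, 1 M) at ωB97M-V/def2-TZVP//B3LYP-D3(BJ)/def2-SVP in the gas phase.

What do the surroundings do to the climb? Going from the gas phase to the SMD (solvation model based on density) continuum model of toluene at B3LYP-D3(BJ)/def2-SVP, in electronic energy, moves the barrier, counted from the reactant at its lowest located minimum, by 1.0 kcal/mol: the two values count as about the same. Going from the gas phase to the SMD (solvation model based on density) continuum model of acetonitrile at B3LYP-D3(BJ)/def2-SVP, in electronic energy, lowers the barrier, counted from the reactant at its lowest located minimum, by 1.4 kcal/mol.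

One question remains, and it is the one I care about most. How high is the climb? One set of structures, the saddle point and the minima on both sides as optimised at B3LYP-D3(BJ)/def2-SVP, gives a barrier in free energy (low modes after Grimme, 1 M) above the minimum at the reactant end of the path in the gas phase of 19.7 kcal/mol at B3LYP-D3(BJ)/def2-SVP, 21.6 kcal/mol at B3LYP-D3(BJ)/def2-TZVP, 21.6 kcal/mol at PBE0-D3(BJ)/def2-TZVP, 26.1 kcal/mol at ωB97X-D/6-311+G(d,p) and 26.5 kcal/mol at ωB97M-V/def2-TZVP. The blind forecast of 27.0 kcal/mol for the barrier in free energy (low modes after Grimme, 1 M) above the minimum at the reactant end of the path at ωB97M-V/def2-TZVP//B3LYP-D3(BJ)/def2-SVP in the gas phase lies 0.5 kcal/mol over the calculated value and counts as a hit.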